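`Clc1ccc([N:3]=[N+:9]=[N-:6])cc1.Clc1cccc([C:2]#[N:1])c1`

One group is swapped, and nothing else. On N3 of the azide sits either a 4-chlorophenyl ring or a methoxymethyl group; the partner in both reactions is the nitrile `N#Cc1cccc(Cl)c1`. I write the two reactions out. The 4-chlorophenyl member: `Clc1ccc([N:3]=[N+:9]=[N-:6])cc1.Clc1cccc([C:2]#[N:1])c1>>Clc1ccc(-[n:3]2[n:9][n:6][n:1][c:2]2-c2cccc(Cl)c2)cc1`. The methoxymethyl member: `COC[N:3]=[N+:9]=[N-:6].Clc1cccc([C:2]#[N:1])c1>>COC[n:3]1[n:9][n:6][n:1][c:2]1-c1cccc(Cl)c1`.

Now I read the atoms. Two bonds form, N3-C2 and N6-N1. The new ring holds five atoms: N3, N9, N6, N1 and C2. C2 and N1 are triply bonded in the nitrile and end as neighbours in that ring. N3 gains a bond to C2. That places the swapped group directly on an atom that gains a bond, with N9 between N3 and N6. Three things are open. How high is the barrier for each member? What does each new bond look like at the transition state? Where does each reaction end?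

I settle the convention before any energy. Here the level is ωB97M-V/def2-TZVP//B3LYP-D3(BJ)/def2-SVP in the gas phase, energies are told in electronic energy and a barrier is measured from the separated molecules, save where something else is named. I go straight to the barrier. In the calculation, going from the methoxymethyl member to the 4-chlorophenyl member raises the barrier in electronic energy above the separated molecules at ωB97M-V/def2-TZVP//B3LYP-D3(BJ)/def2-SVP in the gas phase by 1.9 kcal/mol, from 23.7 kcal/mol to 25.6 kcal/mol.

Now the transition states. I fix what bond order means here. By bond order is meant the Wiberg bond order in the IAO basis, at B3LYP-D3(BJ)/def2-SVP.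

The group stands on N3. The bond to ask about now is N3-C2, and I read it beside N6-N1 in each optimised structure. The 4-chlorophenyl member shows 1.95 Å for N3-C2 and 2.01 Å for N6-N1 at the transition state of the 4-chlorophenyl member. The methoxymethyl member has 1.93 Å for N3-C2 and 2.10 Å for N6-N1 at the transition state of the methoxymethyl member. Set side by side, the two members are about the same in the N3-C2 distance, the share of its change in bond order that N3-C2 has made and the share of its change in bond order that N6-N1 has made, all at the transition state.

Next comes the other new bond. How does N6-N1 compare between the two? N6-N1 at the transition state of the 4-chlorophenyl member, 2.01 Å, is shorter than that bond at the transition state of the methoxymethyl member, 2.10 Å.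

Within the 4-chlorophenyl member, how do its two new bonds stand against each other? N3-C2 and N6-N1 are about equally far along at the transition state of the 4-chlorophenyl member. Where on the path do the two saddle points lie? The transition state is early in both members.

I go on to the end of the step, the closed ring. In the calculation, the reaction energy in electronic energy between the separate, relaxed molecules of the two sides at ωB97M-V/def2-TZVP//B3LYP-D3(BJ)/def2-SVP in the gas phase for the 4-chlorophenyl member, -30.5 kcal/mol, is higher than that for the methoxymethyl member, -34.7 kcal/mol.

I put the barriers beside each other once again, as computed: the barrier in electronic energy above the separated molecules at B3LYP-D3(BJ)/def2-SVP in the gas phase for the methoxymethyl member, 19.0 kcal/mol, is lower than that for the 4-chlorophenyl member, 20.8 kcal/mol.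

And the barrier against the N6-N1 distance at the transition state?

In this pair the lower barrier in electronic energy above the separated molecules at ωB97M-V/def2-TZVP//B3LYP-D3(BJ)/def2-SVP in the gas phase goes with the longer N6-N1 distance at the transition state.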